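Start with what the drawing shows. The open compound `C[C:5](=[CH2:2])/[C:9](N)=[CH:6]/O` is a chain of four carbons, C2, C5, C9 and C6, with a double bond at each end. C2 is a plain methylene end. C5 carries a methyl group, C9 an amino group, and C6 a hydroxyl group and one hydrogen. The product `C[C:5]1=[C:9](N)[C@H:6](O)[CH2:2]1` is a four-membered ring made of these same four carbons. To get there, C6-C2 forms as a new single bond. C9-C6 drops to a single bond. C9-C5 rises to a double bond. C5-C2 drops to a single bond. Nothing is cut, and the reacting atoms form a ring of four atoms at the transition state.

From the structures alone, the forecaster reasoned that this is a ring closure of a diene with a single transition state. It expected the two end carbons to turn in a linked way while the double bonds shift, so the path should pass through nothing on the way. The forecaster judged that the small ring would lie above the open chain in energy. It inferred that the transition state should therefore look like the product. For the height, the forecaster thought that a closure of this type would be demanding. It expected the amino and hydroxyl groups to soften the climb somewhat.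

Two conventions before going along the path: what follows is electronic energy at B3LYP-D3(BJ)/def2-SVP in the gas phase wherever nothing else is named, with each barrier counted from the minimum at the reactant end of the path, and the bond orders are of Wiberg's kind, in the IAO basis.

The thing to watch is the gap between the two chain ends. Near the start, at 23% of the stretch of the path in which the bonds change the electronic energy at B3LYP-D3(BJ)/def2-SVP in the gas phase is 19.7 kcal/mol above the minimum at the reactant end of the path, with C6-C2 at 2.49 Å (bond order 0.18). The next question is where the top of the hill stands. The calculation gives a 31.8 kcal/mol barrier in electronic energy above the minimum at the reactant end of the path at B3LYP-D3(BJ)/def2-SVP in the gas phase. On the same geometries it gives a 32.9 kcal/mol barrier in electronic energy above the minimum at the reactant end of the path at ωB97M-V/def2-TZVP//B3LYP-D3(BJ)/def2-SVP in the gas phase. On the height: the blind forecast of 37.0 kcal/mol for the barrier in electronic energy above the minimum at the reactant end of the path at B3LYP-D3(BJ)/def2-SVP in the gas phase came out 5.2 kcal/mol too high.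

Where along the bond changes does that top sit? According to the calculation, the transition state comes at 57% of the stretch of the path in which the bonds change. On the position: the blind forecast that the transition state would be late does not hold: judged by how far the bond changes have come, the transition state is central.

Past the top, the same contact between the chain ends is again what to look at, along with the energy. Here at 74% of the stretch of the path in which the bonds change the electronic energy at B3LYP-D3(BJ)/def2-SVP in the gas phase is 27.0 kcal/mol above the minimum at the reactant end of the path, with C6-C2 at 1.94 Å (bond order 0.76). What remains is whether anything interrupts the way from open chain to ring. On the course of the path: the blind forecast that the path would run in one stage holds: the path runs in one stage.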